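A: Start with the groups in `C[SiH:5](C)[O:6]/[CH:8]=[CH:1]\[C:2](C1CC1)=[O:4]>>C[SiH:5](C)[O:4]/[C:2](C1CC1)=[CH:1]\[CH:8]=[O:6]`. On the left, Si5 carries one hydrogen and two methyl groups and is bonded to O6. O6 sits on C8, which bears one hydrogen and is double-bonded to C1. C1 also bears one hydrogen and is bonded to C2, the carbonyl carbon of a ketone. C2 carries a cyclopropyl group and the doubly bonded O4.

B: So there is a chain of five atoms, O6, C8, C1, C2 and O4, with an oxygen at each end and silicon on one of them. How are the two ends drawn relative to each other?

A: The double bond C1-C8 is drawn with O6 and C2 on the same side.

B: And the right-hand structure?

A: There Si5 is bonded to O4, and O6 is the oxygen of an aldehyde group on C8. C2 keeps its cyclopropyl group and now holds O4 by a single bond. The double bond stands between C2 and C1, drawn with O4 and C8 on the same side.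

B: So silicon passes from one end of the chain to the other, and the double bonds change places along it. Does the carbon skeleton stay whole?

A: Yes, no carbon-carbon bond forms or breaks. The three-membered ring of the cyclopropyl group is drawn alike on both sides and carries no label. The two methyl groups and the hydrogen stay on Si5 throughout.

B: How high is the barrier for this transfer of Si5 from O6 to O4?

A: Each number in a solvent rests on single points at the gas-phase geometries, in electronic energy at B3LYP-D3(BJ)/def2-SVP, and is set against the gas phase; the barrier is counted from the minimum at the reactant end of the path; up to 0.5 kcal/mol counts as about the same. The calculation finds a barrier of 7.4 kcal/mol in the gas phase.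

B: In the conductor-like model acetonitrile lowers the barrier by 0.7 kcal/mol and toluene lowers it by 0.4 kcal/mol: the second counts as about the same as in the gas phase.

A: In SMD acetonitrile lowers the barrier by 1.0 kcal/mol and toluene lowers it by 0.4 kcal/mol: the second counts as about the same as in the gas phase.

B: For each solvent the two continuum models, the conductor-like one and SMD, give barriers within 0.5 kcal/mol of each other.

A: The charges are IAO charges.

B: The labelled atoms as drawn are Si5, the oxygens O4 and O6, and the carbons C1, C2 and C8: O4-Si5 forms, O6-Si5 breaks, C2-C1 and C8-O6 each rise to a double bond, and O4-C2 and C1-C8 each drop to a single bond.

A: At the transition state the labelled atoms bear about as much charge, signs aside, as at the reactant end of the path. In every 100 steps computed alike whose labelled atoms bear about as much charge, signs aside, at the transition state, acetonitrile in the conductor-like model lowers the barrier in 51, raises it in 16 and leaves it about the same in 33: this step belongs to the 51 with the lower barrier; in SMD acetonitrile lowers this step's barrier.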